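What has to change in `CS[C:5](=[S:2])[O:8][c:9]1cccc(-c2ccoc2)c1>>CS[C:5]([S:2][c:9]1cccc(-c2ccoc2)c1)=[O:8]`, and what barrier does this step carry? The bond C9-S2 has to be made and the bond C9-O8 has to be broken. As drawn, from left to right, this step is a 1,3 shift of an aryl group from oxygen to sulfur in O-aryl thiono compounds. The reactant `CS[C:5](=[S:2])[O:8][c:9]1cccc(-c2ccoc2)c1` is built around C5, a carbon with three neighbours: S2 by a double bond, O8 by a single bond, and the sulfur of a methylthio group by a single bond. O8 links C5 to a benzene ring and has no other neighbour. C9 is the ring carbon that carries O8, and each of its two ring neighbours bears one hydrogen. The benzene ring also carries a furan ring, at the position meta to C9, joined through a furan carbon that is not bonded to the furan oxygen. S2 is a terminal atom, bonded to C5 alone. O8-C5 rises to a double bond, and C5-S2 drops to a single bond. What is new in the product `CS[C:5](=[O:8])[S:2][c:9]1cccc(-c2ccoc2)c1` is the link between the benzene ring and S2: C9 now bears S2, S2 stands between C5 and C9 with a single bond on each side, and C5 now bears O8 as a carbonyl oxygen beside two sulfur atoms. Both barriers are electronic energies in the gas phase, counted from the reactant at its lowest located minimum, on geometries from B3LYP-D3(BJ)/def2-SVP. The barrier of this step: 40.4 kcal/mol at B3LYP-D3(BJ)/def2-SVP; 41.8 kcal/mol at ωB97M-V/def2-TZVP; the move, +1.4 kcal/mol. The moves of 253 steps computed alike in its class have the median +1.6 kcal/mol; eight of ten of those steps lie between +1.0 kcal/mol and +2.2 kcal/mol: this step lies inside that span. On a next step computed alike the B3LYP-D3(BJ)/def2-SVP barrier and the class's median together estimate the barrier that ωB97M-V/def2-TZVP would give, allowance 0.6 kcal/mol: eight of ten or more of the counted steps lay inside. By themselves this step's two barriers differ by 1.4 kcal/mol; the median puts the sum at 42.0 kcal/mol, a distance of 0.2 kcal/mol: within the allowance. This step is one of the 253 steps counted.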